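`C[CH2:3][OH:1].CC(C)(C)[C:5](C(F)(F)F)=[O:4]`

Exam question: what path does the step drawn below follow, which bonds change along it, and how high is its barrier?

On the alcohol side, C3 bears a methyl group, H3 and the hydroxyl oxygen O1, and O1 carries H1. On the carbonyl side, C5 bears a tert-butyl group and a trifluoromethyl group and is double-bonded to O4. The step as drawn is `C[CH2:3][OH:1].CC(C)(C)[C:5](C(F)(F)F)=[O:4]>>C[CH:3]=[O:1].CC(C)(C)[C@@H:5](C(F)(F)F)[OH:4]`. The step drawn here, read from left to right, is an uncatalysed transfer of two hydrogens from an alcohol to a carbonyl group. Read off the drawing, H3-C5 and H1-O4 form. H3-C3 and O1-H1 break. C5-O4 drops to a single bond, and C3-O1 rises to a double bond.

From these structures the forecaster reasoned that the trifluoromethyl group would make C5 eager to take up H3. It reasoned that the same group would make O4 a poor acceptor for H1. H3 should therefore leave C3 ahead of the move of H1 from O1. Negative charge should build on O4 as H3 arrives at C5, and only then should H1 slide across. The forecaster expected two stages along the path, with the move of H1 set off by the move of H3. The forecaster judged that the transition state would sit midway between the two ends, since the step was expected to release only a mild amount of energy. The forecaster reasoned that the whole burden of the barrier would fall on one transition state with both hydrogens in flight.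

For the numbers that follow, the level is B3LYP-D3(BJ)/def2-SVP in the gas phase, the energies are given in electronic energy and a barrier is counted from the complex of the two partners, unless something else is named. Throughout, by bond order is meant the Wiberg bond order in the IAO basis. The atoms to watch are H3 and H1: 6% of the way along the stretch of the path in which the bonds change, the electronic energy at B3LYP-D3(BJ)/def2-SVP in the gas phase lies 10.1 kcal/mol above the complex of the two partners; H3-C5 measures 1.92 Å (bond order 0.06), H1-O4 measures 1.73 Å (0.08), H3-C3 measures 1.12 Å (0.88), O1-H1 measures 0.97 Å (0.79).

Where does the transition state lie? The transition state comes at 56% of the stretch of the path in which the bonds change.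

How far have the four bonds come there? The blind forecast that the transition state would be central holds: early or late is judged here by the bond orders: on average the four forming and breaking bonds have come 49% of their way at the transition state (early under 40%, late over 60%), which makes it central; the place on the way, in per cent of the stretch, is a second measure. Around H3 and H1, at the transition state, H3-C3 and H3-C5 are about equally far along, and at the transition state, H1-O4 and O1-H1 are about equally far along.

How high does the path climb? The calculation arrives at a barrier of 31.0 kcal/mol in electronic energy above the complex of the two partners at ωB97M-V/def2-TZVP//B3LYP-D3(BJ)/def2-SVP in the gas phase. The optimised path itself has a barrier of 26.0 kcal/mol in electronic energy above the complex of the two partners at B3LYP-D3(BJ)/def2-SVP in the gas phase. The blind forecast of 34.0 kcal/mol for the barrier in electronic energy above the complex of the two partners at B3LYP-D3(BJ)/def2-SVP in the gas phase turned out 8.0 kcal/mol too high.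

Do H3-C3 and O1-H1 change one after the other? The blind forecast that H3-C3 would change before O1-H1 along the path does not hold: along the path H3-C3 and O1-H1 change together. For these two bonds, H3-C3 has made half of its change by 55% of the stretch of the path in which the bonds change, and O1-H1 has made half of its change by 58% of that stretch. For the forming bonds, H3-C5 has made half of its change by 56% of that stretch, and H1-O4 has made half of its change by 58% of that stretch. On the shape of the path, the blind forecast that the path would run in two stages does not hold: along the path the bonds change in one stage.

Next come H3 and H1 again: 96% of the way along the stretch of the path in which the bonds change, the electronic energy at B3LYP-D3(BJ)/def2-SVP in the gas phase lies 8.1 kcal/mol above the complex of the two partners; H3-C5 measures 1.10 Å (bond order 0.85), H1-O4 measures 0.98 Å (0.74), H3-C3 measures 1.77 Å (0.08), O1-H1 measures 1.59 Å (0.12).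

At 96% of that stretch the path is not yet at its end: the energy there lies 15.8 kcal/mol above the minimum at the product end of the path. The whole step has a reaction energy that comes to -7.7 kcal/mol in electronic energy between the minima at the two ends of the path at B3LYP-D3(BJ)/def2-SVP in the gas phase.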